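I start with the drawing: `CC[C@H](C)[C@@H]1C(=O)O[C@H]1C(=O)N[C@H]1C[C@H]1C[C@H](NC(=O)C(C)(C)C)[CH:4]=[CH2:8].C1CCC([C:7]#[N+:1][O-:9])CC1>>CC[C@H](C)[C@@H]1C(=O)O[C@H]1C(=O)N[C@H]1C[C@H]1C[C@H](NC(=O)C(C)(C)C)[C@H:4]1[CH2:8][C:7](C2CCCCC2)=[N:1][O:9]1`. I read the groups first. C4 and C8 are the two alkene carbons. C8 is a bare terminal methylene. C4 carries one hydrogen and a neighbouring stereocentre. That neighbour bears an amide nitrogen, and the acyl group on this nitrogen ends in a tert-butyl group. It also bears a methylene, and beyond that lie a cyclopropane ring and a four-membered lactone ring. In the other reactant, C7 carries the cyclohexyl ring, and N1 sits between C7 and O9.

As drawn, the step is a cycloaddition of a nitrile oxide to a terminal alkene.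

Now the bonds. Two have to form: C8-C7 and C4-O9. C8-C4 becomes single. The product holds a new five-membered ring. Coordinates and energies were obtained with a neural network potential, OrbMol v2. The potential was built to copy ωB97M-V/def2-TZVPD. Energies and geometries both include a correction from a small network trained on related steps at the potential's target DFT level.

How long are the two new bonds at the transition state? The calculation has 2.08 Å for C8-C7 and 2.34 Å for C4-O9 at the saddle. I set beside them C8-C7 measuring 1.51 Å at the end of the path and C4-O9 measuring 1.44 Å at the product end.

Lengths are not enough for me, so I fix my terms: GFN2-xTB yielded charges and Wiberg bond orders. Which of the two new bonds has come further? I find C8-C7 with a bond order of 0.32 at the saddle and C4-O9 with a bond order of 0.19. And the bonds that lose order? The same structure has C8-C4 with a bond order of 1.65, C7-N1 with a bond order of 2.10 and N1-O9 with a bond order of 1.31.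

Which partner gives electrons? I look at the charge on each. The substrate has given up electron density at the transition state, and the cyclohexyl nitrile oxide has taken up electron density at the transition state.

Now the height, and I pin down my energies.

Here, barriers count from the complex of both partners, as gas-phase electronic energy. How high is the step? It costs a barrier of 28.4 kcal/mol. Where does it finish? The step closes with a reaction energy that comes to -33.5 kcal/mol between the path's two minima. The barrier is counted from one conformer and arrangement of the partners, and a lower one is not ruled out. The drawing leaves out a hydrogen bond from a hydrogen on nitrogen of the substrate to O9, present at the start and at the transition state.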